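In `COc1ccc([C:2](=[CH2:9])[CH2:3][Se@@:7](C)=[O:4])cc1>>COc1ccc([C:2]([CH2:9][O:4][Se:7]C)=[CH2:3])cc1`, how high is the barrier of the step that makes the C9-O4 bond and breaks the C3-Se7 bond, and what does it say for a next step of the same class?

The step drawn here, read from left to right, is a [2,3]-sigmatropic rearrangement of an allylic sulfoxide or selenoxide (the Mislow-Evans type).

The bonds to account for are C9-O4, which forms, and C3-Se7, which breaks. In the reactant, C2 carries a para-methoxyphenyl group and is joined by a double bond to the terminal methylene C9 and by a single bond to the methylene C3. C3 is bonded to Se7, a stereocentre as drawn, which bears a methyl group and the doubly bonded oxygen O4. At the saddle point the five atoms C9, C2, C3, Se7 and O4 form a ring. Se7-O4 drops to a single bond, C9-C2 drops to a single bond and C2-C3 rises to a double bond, so the product has C3 as its terminal methylene, O4 as a bridge between C9 and Se7, and Se7 bearing O4 and the methyl group.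

Counted from the reactant at its lowest located minimum: electronic energies, gas phase, geometries from B3LYP-D3(BJ)/def2-SVP throughout. The barrier of this step: 10.5 kcal/mol at B3LYP/def2-SVP; 10.2 kcal/mol at B3LYP-D3(BJ)/def2-SVP; the move, -0.3 kcal/mol. The 115 steps of its class computed alike show -0.8 kcal/mol in the median for that change, eight of ten between -1.5 kcal/mol and +0.1 kcal/mol: this step lies inside that span. The class's median move, -0.8 kcal/mol, is smaller than the allowance, so it is the allowance that counts; for a next step computed alike expect the barrier at B3LYP-D3(BJ)/def2-SVP within 0.9 kcal/mol of its barrier at B3LYP/def2-SVP plus the class's median: the sum lay that near in eight of ten or more of the steps counted. With nothing added this step's barriers at B3LYP/def2-SVP and at B3LYP-D3(BJ)/def2-SVP lie 0.3 kcal/mol apart; the class's median added gives a sum of 9.7 kcal/mol, 0.5 kcal/mol away: within the allowance; for this one step adding the median widens the miss. The 115 steps counted do not include this step. This step's barrier is better taken from ωB97M-V/def2-TZVP, which on the same geometries gives 18.4 kcal/mol.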